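Start with the structures, and with the groups on the reacting atoms: `CO[C:7](=[CH2:3])[N-:4][N+:5]#[C:9]C>>CO[C:7]1=[N:4][N:5]=[C:9](C)[CH2:3]1`. As drawn, from left to right, this step is a 1,5-electrocyclisation of an N-vinyl nitrile imine. What do you have on the left? An open chain, `[CH2:3]=[C:7]([N-:4][N+:5]#[C:9]C)OC`, with a methylene end at C3 and a methyl group on C9, the carbon at the other end of the chain. C7, next to C3, carries a methoxy group. N4 bears the formal negative charge and N5 the formal positive one. And on the right? One molecule again, `CO[C:7]1=[N:4][N:5]=[C:9](C)[CH2:3]1`, a five-membered ring of C3, C7, N4, N5 and C9, with no formal charge on any atom. Which bond is new? C9-C3, which joins the methylene carbon to the carbon bearing the methyl group and closes the ring. Which bonds are gone? None is lost outright; the other changes are changes of drawn order. C7-C3 drops to a single bond, and N4-C7 rises to a double bond. C9-N5, drawn triple on the left, is drawn double on the right. A reaction energy here is the product side's energy less the reactant side's, taken between the reactant and the product, each at its lowest located minimum; a single level serves throughout, B3LYP-D3(BJ)/def2-SVP in the gas phase, for geometries and harmonic frequencies too; in this class one molecule becomes another; 298.15 K, every species an ideal gas at 1 atm. This step's reaction energy: -43.3 kcal/mol in electronic energy, -39.8 kcal/mol in free energy; the correction is +3.5 kcal/mol. This correction is made of +0.8 kcal/mol in zero-point energy and thermal enthalpy and +2.7 kcal/mol in the entropy term. Across all classes, over 14,077 computed steps in which one molecule becomes another (none larger than 26 non-hydrogen atoms), around a median of 0.0 kcal/mol, four in five of the corrections lie from -1.7 kcal/mol to +2.8 kcal/mol; for a step whose class is not counted, that gives: the electronic reaction energy as it stands, margin 2.8 kcal/mol. In this class by itself 133 steps are counted: a median correction of +3.5 kcal/mol, with four in five from +2.4 kcal/mol to +4.0 kcal/mol; the step told here stands inside that range. Knowing the class sharpens the estimate: add 3.5 kcal/mol to the electronic reaction energy of a further step to reach the one in free energy, margin 1.1 kcal/mol (how far that range reaches from its median); what the margin covers is the correction's spread, not the error of a reaction energy. Here the rule by the count of molecules leaves -43.3 kcal/mol as it stands, and the calculation gives -39.8 kcal/mol: a gap of 3.5 kcal/mol, outside that rule's margin of 2.8 kcal/mol. With the class's median, -43.3 kcal/mol plus 3.5 kcal/mol, the estimate for this step, -39.8 kcal/mol, meets the computed value to the tenth; here the class's rule comes nearer. On the same geometries the more reliable ωB97M-V/def2-TZVP gives this step an electronic reaction energy of -54.6 kcal/mol.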